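The question is how high the barrier is and how long the forming bonds are at the transition state in this step: `[C@@]1(C(=O)O)(C[C@H]1[CH:1]=[CH2:7])NC(=O)[C@@H]1CCCN1C(=O)[C@H](C(C)(C)C)NC(OC(C)(C)C)=O.[C:5](C1CCCCC1)#[N+:6][O-:4]>>C1CCCCC1[C:5]1[CH2:7][C@@H:1]([O:4][N:6]=1)[C@H]1[C@](C(=O)O)(NC(=O)[C@@H]2CCCN2C(=O)[C@@H](NC(OC(C)(C)C)=O)C(C)(C)C)C1`.

As drawn, the step is a cycloaddition of a nitrile oxide to a terminal alkene.

As drawn, the substrate has a vinyl group on a cyclopropane ring, with C1 as the inner carbon of that group and C7 as its terminal methylene carbon. The next ring carbon carries a carboxylic acid group and the nitrogen of a peptide chain. Further along, that chain holds a proline ring, a tert-butyl side group and a tert-butyl carbamate. In the cyclohexyl nitrile oxide, C5 bears the cyclohexyl ring and is triply bonded to N6, which bears O4. N6 carries the formal positive charge and O4 the formal negative one. In the product, C7-C5 and C1-O4 are new bonds, and a ring closes through C1, C7, C5, N6 and O4. C7-C1 turns into a single bond. C5 and N6 are doubly bonded in the product, and O4 is singly bonded to N6.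

The forecaster saw the structures, the bonds that change, the method and what was asked, and no number. The forecaster reasoned that the cyclopropyl group should act as a mild donor. It expected this to make the alkene slightly more reactive than a simple alkyl-substituted one. The forecaster thought that the acid and amide hydrogens of the peptide chain could hold O4 in the reactants. It expected some of that hold to be given up at the transition state. The forecaster concluded that the barrier should be somewhat above that of a bare alkene pair. The forecaster expected C7-C5 to be shorter than C1-O4 in the transition state. It reasoned that C1-O4 should remain the longer bond because the substituted end would be more hindered.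

Now for the calculation. A neural network potential named OrbMol v2 yielded both energies and geometries. The potential was fitted to ωB97M-V with def2-TZVPD. Energies and geometries both include a correction from a small network trained on like steps at the potential's target DFT level. Gas-phase electronic energy is meant, counted from the two partners' complex.

For the height of the step, the calculation returns an activation barrier of 20.1 kcal/mol. The blind forecast of 15.0 kcal/mol for the barrier lay 5.1 kcal/mol too low. The step as a whole has an energy of reaction of -42.9 kcal/mol between the two end minima. Only one starting arrangement and conformer of the partners was followed.

Next come the bonds themselves. GFN2-xTB gave the Wiberg bond orders and the charges. Of the bonds present in the reactants, the saddle point shows C7-C1 with a bond order of 1.65 in the transition structure, C5-N6 with a bond order of 2.10 and N6-O4 with a bond order of 1.37. The forming bonds appear there with C7-C5 with a bond order of 0.27 and C1-O4 with a bond order of 0.20. The product has C7-C5 of length 1.51 Å at the path's end and a C1-O4 distance of 1.44 Å at the product end of the path. The optimised saddle point shows C7-C5 of length 2.21 Å. The forecast of 2.21 Å for C7-C5 turned out right to the printed digit. The carbon-oxygen bond in that same structure comes with C1-O4 of length 2.21 Å in the transition structure. The forecast of 2.36 Å for C1-O4 proved 0.15 Å too long.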